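`C[c:1]1[c:5](O)o[cH:2][cH:8]1`

Look at the small ring of the transition state, a ring of three atoms: C5, C2 and the ring oxygen that joins them. In the starting furan, `C[c:1]1[c:5](O)o[cH:2][cH:8]1`, that oxygen already holds C5 on one side and C2 on the other. C5 carries the hydroxyl group, C1 next to it carries the methyl group, and C8 and C2 each carry a hydrogen. What is missing from the triangle? Its third side. In the product, `C[C:1]1=[CH:8][C@@H:2]2O[C@@:5]21O`, C5-C2 forms, and the five-membered ring is divided into two fused rings: the three-membered one with the oxygen, and a four-membered one made of C1, C8, C2 and C5.

Now trace the carbon chain with your finger. In the drawn furan C5-C1 is a double bond and so is C2-C8, with C1-C8 as the single bond between them. In the drawn product C5-C1 drops to a single bond. C2-C8 drops to a single bond as well. C1-C8 rises to a double bond. That makes four bonds that change, and only one of them is new.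

Here are the questions you carry along the path. Where does the transition state lie? Do the four bonds change in one stage or in several? How long is the new bond near the top of the climb, and how long near the product end? How high is the climb?

Two conventions are needed before any number. For the energies, the level is B3LYP-D3(BJ)/def2-SVP in the gas phase and the energies are given in electronic energy, unless something else is named; a barrier is counted from the minimum at the reactant end of the path. For the bonds, the bond orders are of Wiberg's kind, in the IAO basis.

Start with the sequence. The calculation finds that along the path the bonds change in one stage.

Then walk in from the reactant end and keep your eye on the gap between C5 and C2 across the ring. According to the calculation, 26% into the stretch of the path in which the bonds change, the electronic energy at B3LYP-D3(BJ)/def2-SVP in the gas phase stands at 94.3 kcal/mol above the minimum at the reactant end of the path; C5-C2 is 1.89 Å long (bond order 0.38).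

Where is the saddle point itself? The calculation says that the transition state comes at 29% of the stretch of the path in which the bonds change. How does that count in terms of the bonds? Here judged by how far the bond changes have come, the transition state is early.

How high is it? The path's own top amounts, by the calculation, to a 94.3 kcal/mol barrier in electronic energy above the minimum at the reactant end of the path at B3LYP-D3(BJ)/def2-SVP in the gas phase. A second energy on the same geometry gives a 92.0 kcal/mol barrier in electronic energy above the minimum at the reactant end of the path at ωB97M-V/def2-TZVP//B3LYP-D3(BJ)/def2-SVP in the gas phase.

What remains to look at? The same pair of atoms, now close to the product end, where the triangle with the oxygen is almost the one drawn in the product. You want the length of its third side, its bond order, and the energy at which the molecule stands there. In the calculation, 93% into the stretch of the path in which the bonds change, the electronic energy at B3LYP-D3(BJ)/def2-SVP in the gas phase stands at 75.7 kcal/mol above the minimum at the reactant end of the path; C5-C2 is 1.52 Å long (bond order 0.88).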